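In `CC/[CH:2]=[N+:5](/C)[O-:6].N#CC[N:4]=[CH2:9]>>CC[C@H:2]1[N:5](C)[O:6][N:4](CC#N)[CH2:9]1`, the nitrone carries an ethyl group and one hydrogen on C2, a methyl group on N5, and O6 as its terminal oxygen; N5 bears the formal positive charge and O6 the formal negative charge. The imine has an unsubstituted methylene end, C9, double-bonded to N4, and N4 bears a cyanomethyl group. The step drawn here, read from left to right, is a 1,3-dipolar cycloaddition of a nitrone to an imine. This way round is one of two ways in which these two partners could add; calculation alone does not settle which way such partners take in an experiment. The new bond C2-C9 forms between the carbon end of the nitrone and the methylene end of the imine, and the new bond O6-N4 forms between the oxygen of the nitrone and the nitrogen of the imine. C2-N5 drops to a single bond, and C9-N4 drops to a single bond. The product holds a saturated five-membered ring of C2, N5, O6, N4 and C9. In this ring O6 is bonded to both nitrogens, the formal charges are gone, and C2 is a stereocentre bearing the ethyl group and one hydrogen. Both barriers are electronic energies in the gas phase, counted from the separated molecules, on geometries from B3LYP-D3(BJ)/def2-SVP. Between B3LYP-D3(BJ)/def2-SVP and B3LYP-D3(BJ)/def2-TZVP this step's barrier moves by +6.2 kcal/mol: from 13.0 kcal/mol to 19.2 kcal/mol. Of its class 65 steps are computed alike: for them that move has a median of +5.2 kcal/mol, and eight of ten lie between +4.1 kcal/mol and +6.7 kcal/mol: this step lies inside that span. The barrier at B3LYP-D3(BJ)/def2-TZVP of a next step computed alike is estimated by its barrier at B3LYP-D3(BJ)/def2-SVP with the class's median added, give or take 1.5 kcal/mol: eight of ten or more of the counted steps lay inside. With no median added, this step's two barriers, 13.0 kcal/mol and 19.2 kcal/mol, are 6.2 kcal/mol apart; after the median is added the sum, 18.2 kcal/mol, stands 1.0 kcal/mol away, within the allowance. This step is not among the 65 steps counted.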